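Follow the step `N#Cc1ccc([N:8]=[N+:7]=[N-:5])cc1.N#CC[CH:2]=[CH2:6]>>N#CC[C@H:2]1[N:5]=[N:7][N:8](c2ccc(C#N)cc2)[CH2:6]1` from its reactant end to its product end, and state how high its barrier is.

The answer starts from the drawing. In the azide `N#Cc1ccc([N:8]=[N+:7]=[N-:5])cc1` the three nitrogens form a chain: N8 stands at one end, N7 in the middle with the formal positive charge, and N5 at the free end with the formal negative charge. A phenyl ring stands directly on N8, and that ring carries a cyano group at the para position. In the alkene `N#CC[CH:2]=[CH2:6]`, C2 bears one hydrogen and a cyanomethyl group, and C6 is a methylene end with two hydrogens. One methylene carbon stands between C2 and the cyano group of the chain.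

Comparing the two sides of the drawing, two bonds form. N8-C6 forms between the nitrogen with the phenyl ring and the methylene end, and N5-C2 forms between the free end of the azide and the carbon with the chain. C6-C2 drops to a single bond, and N8-N7 drops to a single bond too. N7 carries neither of the new bonds. In the product `N#CC[C@H:2]1[N:5]=[N:7][N:8](c2ccc(C#N)cc2)[CH2:6]1` the new ring has five members, the phenyl ring stays on N8, and the cyanomethyl group stays on C2.

As drawn, from left to right, this step is a 1,3-dipolar cycloaddition of an azide to an alkene.

Three things remain open for the calculation: the place of the transition state, the progress of the forming bonds there, and the height of the barrier. From here on, the level is B3LYP-D3(BJ)/def2-SVP in the gas phase, the energies are given in electronic energy and a barrier is counted from the complex of the two partners, unless something else is named. The bond orders are of Wiberg's kind, in the IAO basis.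

Where on the path does the transition state lie? 45% of the stretch of the path in which the bonds change lies before the transition state.

How far have the two forming bonds come at the transition state? Early or late is judged here by the bond orders: on average the two forming bonds have come 36% of their way at the transition state (early under 40%, late over 60%), which makes it early; the place on the way, in per cent of the stretch, is a second measure. The path has a single stage.

How high is the barrier? The calculation finds for this step a barrier that comes to 19.6 kcal/mol in electronic energy above the complex of the two partners at B3LYP-D3(BJ)/def2-SVP in the gas phase. Beside it stands a barrier that comes to 23.7 kcal/mol in electronic energy above the complex of the two partners at ωB97M-V/def2-TZVP//B3LYP-D3(BJ)/def2-SVP in the gas phase.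

Now take the atoms N8, C6, N5 and C2 along the path: once 49% of the stretch of the path in which the bonds change lies behind, the electronic energy at B3LYP-D3(BJ)/def2-SVP in the gas phase has come to 19.4 kcal/mol above the complex of the two partners; N8-C6 measures 2.09 Å (bond order 0.39), N5-C2 measures 2.08 Å (0.42).

The same pairs, N8 with C6 and N5 with C2, are the ones to look at once again: once 99% of that stretch lies behind, the energy has come to -12.3 kcal/mol; N8-C6 measures 1.58 Å (bond order 0.90), N5-C2 measures 1.56 Å (0.93).

The path goes on beyond the point at 99% of that stretch: the energy there is still 9.4 kcal/mol above the minimum at the product end of the path. The step as a whole has a reaction energy of -21.7 kcal/mol in electronic energy between the minima at the two ends of the path at B3LYP-D3(BJ)/def2-SVP in the gas phase.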